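In the drawn reaction `COC(=O)C1(C)CC[C:7](=[O+:8][O-:2])[CH2:6]C1>>COC(=O)[C@@]1(C)CC[C:7]([O:8][OH:2])=[CH:6]C1`, the reacting atoms lie at one corner of a six-membered carbon ring. C7 is a ring carbon with O8 double-bonded to it; O8 carries a formal positive charge, and O2, the terminal oxygen, carries a formal negative charge and is bonded to O8 alone. Beside C7 stands C6, a ring methylene carbon that bears H6 and one further hydrogen. As drawn, from left to right, this step is a 1,4-shift of a hydrogen from the syn alkyl group of a carbonyl oxide to its end oxygen. The ring carbon opposite C7 is quaternary and bears a methyl group and a methyl ester group; two methylene carbons separate it from C7 on one side, and C6 and one further methylene carbon on the other. In the reactant, C6 and O2 share no bond, and the path between them as drawn runs through C7 and O8. H6-C6 breaks and H6-O2 forms. In the same step, C6-C7 rises to a double bond and C7-O8 drops to a single bond. The product `COC(=O)[C@]1(C)C[CH:6]=[C:7]([O:8][OH:2])CC1` is uncharged at every atom; new in it are the ring double bond between C6 and C7, with one hydrogen on C6, and a hydroperoxy group on C7, its chain running through O8 and O2 to H6. Both barriers count from the reactant at its lowest located minimum, at B3LYP-D3(BJ)/def2-SVP, with geometries and harmonic frequencies of that level, as an ideal gas at 298.15 K and 1 atm; in this class one molecule passes through the saddle point. A Gibbs free energy of activation adds to the electronic barrier the changes in zero-point energy, thermal enthalpy and, times minus the temperature, entropy. In electronic energy the barrier is 15.1 kcal/mol, in free energy 13.1 kcal/mol: this step's correction comes to -2.0 kcal/mol. -2.4 kcal/mol is the median correction over 63 of the class's steps, and -3.4 kcal/mol to -2.0 kcal/mol holds four in five of them; the step told here lies at the upper end of that range. Take 2.4 kcal/mol off a further step's electronic barrier to estimate its barrier in free energy; of the class's counted steps at least four in five lay within the margin, 1.0 kcal/mol. Here: 12.7 kcal/mol with the median correction, 13.1 kcal/mol by the calculation: 0.4 kcal/mol apart, inside the margin.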